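`[H]/[N:1]=[NH+:5]\[CH-:6]C.C[CH2:3]O`

Each reacting carbon carries a methyl group, and C3 carries a hydroxyl group as well: `[H]/[N:1]=[NH+:5]\[CH-:6]C.C[CH2:3]O>>C[CH:6]([NH:5][NH2:1])[CH:3](C)O`. In this step a carbon-carbon bond forms, a hydrogen-nitrogen bond forms, a carbon-hydrogen bond breaks and a nitrogen-nitrogen double bond becomes a single bond; the steps of its class, steps that start from two molecules, taken from a public data set and computed anew, all share this pattern of bonds between the same elements. The class takes in which changing bonds share an atom and leaves out all else in a structure; in size the members go up to 9 non-hydrogen atoms. The first molecule is a short chain of two nitrogens and two carbons. N1 carries one hydrogen and is drawn with a double bond to N5. N5 carries one hydrogen and the formal positive charge. C6, bonded to N5, carries the formal negative charge, one hydrogen and the methyl group, so the molecule as a whole is neutral. The second molecule is ethanol, and its reacting carbon, C3, holds the hydroxyl group, the methyl group and two hydrogens, one of which is H3. Two bonds form and one breaks. C3-C6 forms and joins the two molecules through their carbons. C3-H3 breaks, and H3 goes over to the end nitrogen, where N1-H3 forms as a new bond. The product has no formal charges and a new four-carbon chain: C3 now bears one hydrogen, C6 bears N5, a single bond joins N5 to N1, and N1 ends as an amino group with two hydrogens. The geometries come from B3LYP-D3(BJ)/def2-SVP; the barriers, electronic energies in the gas phase, count from the separated molecules. The barrier of this step: 34.0 kcal/mol at B3LYP-D3(BJ)/def2-SVP; 37.5 kcal/mol at ωB97M-V/def2-TZVP; the move, +3.5 kcal/mol. The 44 steps of its class computed alike show +2.3 kcal/mol in the median for that change, eight of ten between +0.8 kcal/mol and +4.4 kcal/mol: this step lies inside that span. A next step of this class computed alike: its barrier at B3LYP-D3(BJ)/def2-SVP plus the class's median, give or take 2.1 kcal/mol, is what to expect at ωB97M-V/def2-TZVP: it held in eight of ten or more of these steps. Left as it stands, this step's 34.0 kcal/mol at B3LYP-D3(BJ)/def2-SVP lies 3.5 kcal/mol from its barrier at ωB97M-V/def2-TZVP; the sum with the median, 36.3 kcal/mol, is 1.2 kcal/mol off, within the allowance. This step is one of the 44 steps counted.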